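Which bonds have to be made and broken in `O=[C:3]=[CH:7]Cl.BrC=[C:1]=[O:6]>>O=[C:3]1[C@@H:7](Cl)/[C:1](=C\Br)[O:6]1`, and what barrier does this step have in two kinds of calculation? The step drawn here, read from left to right, is a [2+2] cycloaddition of two ketenes to a 4-alkylidene beta-lactone (the diketene type). C7-C1 forms, and C3-O6 forms. C7-C3 drops to a single bond, and C1-O6 drops to a single bond; neither of these two is lost. One molecule is chloroketene. Its central carbon, C3, is double-bonded to C7 on one side and to an unlabelled oxygen on the other, and C7 carries one chlorine and one hydrogen. The other molecule is bromoketene. Its central carbon, C1, is double-bonded to O6 on one side and to an unlabelled carbon on the other, and that unlabelled carbon carries one bromine and one hydrogen. Each molecule thus reacts at one of its two cumulated double bonds: the carbon-carbon one in chloroketene and the carbon-oxygen one in bromoketene. The product holds a new four-membered ring, with C3, C7, C1 and O6 in that order around it. C3 is now a lactone carbonyl carbon, still double-bonded to its unlabelled oxygen. C7 now bears C1 beside its chlorine and hydrogen, and it is drawn as a stereocentre of one defined configuration. C1 bears the ring oxygen O6 and an exocyclic double bond to the bromine-bearing carbon, and that alkene is drawn with one defined geometry. Electronic energies in the gas phase, barriers from the separated molecules; both levels on geometries from B3LYP-D3(BJ)/def2-SVP. From M06-2X/def2-TZVP to ωB97M-V/def2-TZVP this step's barrier goes from 18.9 kcal/mol to 17.7 kcal/mol: by -1.2 kcal/mol. The 266 steps of its class computed alike show -0.9 kcal/mol in the median for that change, eight of ten between -1.8 kcal/mol and -0.3 kcal/mol: this step lies inside that span. What to allow for on a next step of this class computed alike: 0.9 kcal/mol around the barrier at M06-2X/def2-TZVP with the class's median added, as in eight of ten or more of these steps. This step's own sum, 18.0 kcal/mol, misses its barrier at ωB97M-V/def2-TZVP by 0.3 kcal/mol: within the allowance.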